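`CCc1ccc(-[c:5]2[n:9][s:3][c:4](=O)[o:7]2)o1>>CCc1ccc([C:5]#[N+:9][S-:3])o1.O=[C:4]=[O:7]`

`O=[c:4]1[o:7][c:5](-c2ccc(-c3cc(F)cc(F)c3)o2)[n:9][s:3]1>>O=[C:4]=[O:7].Fc1cc(F)cc(-c2ccc([C:5]#[N+:9][S-:3])o2)c1`

Each of the two reactions drawn here, read from left to right, is a loss of carbon dioxide from a 1,3,4-oxathiazol-2-one to a nitrile sulfide.

Same in both: the five-membered ring that reacts, and the furan ring attached to it. Going round the reacting ring: C5, N9, S3, C4, O7, and back to C5. C4 is the carbonyl carbon, and it keeps its exocyclic oxygen throughout. C5 carries the furan through one of the two carbons next to the furan oxygen. In the ethyl member and the 3,5-difluorophenyl member alike, two bonds break, C5-O7 and S3-C4, and the ring opens at those two places. No new bond appears between atoms that were apart. C4-O7 rises to a double bond, and the fragment holding C4, O7 and the exocyclic oxygen leaves as carbon dioxide. C5-N9 is drawn as a triple bond in the other product. There N9 carries a formal positive charge, and S3, now terminal and attached to N9 alone, carries a formal negative charge. That product is the nitrile sulfide, still attached to the furan at C5. The one change sits on the other carbon next to the furan oxygen: an ethyl group in the ethyl member, a 3,5-difluorophenyl ring in the 3,5-difluorophenyl member. This group stands on no reacting atom and next to none; it is further off, with the furan ring between it and C5.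

The geometries come from B3LYP-D3(BJ)/def2-SVP for both levels; electronic energy and the gas phase hold for every barrier here; a barrier means, for both members, the height above the reactant at its lowest located minimum; which barrier is the lower is said only for gaps over 1.0 kcal/mol.

At B3LYP-D3(BJ)/def2-SVP one finds a barrier of 34.7 kcal/mol for the ethyl member and of 35.4 kcal/mol for the 3,5-difluorophenyl member; at 0.7 kcal/mol apart the two are too close to call.

The ethyl member's barrier stands at 42.5 kcal/mol and the 3,5-difluorophenyl member's at 43.9 kcal/mol at ωB97M-V/def2-TZVP: the two lie 1.4 kcal/mol apart, and the ethyl member has the lower barrier.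

Between B3LYP-D3(BJ)/def2-SVP and ωB97M-V/def2-TZVP the two barriers move by +7.8 kcal/mol (the ethyl member) and +8.5 kcal/mol (the 3,5-difluorophenyl member); with its sign, as the 3,5-difluorophenyl member's barrier less the ethyl member's, the gap reads +0.7 kcal/mol and then +1.4 kcal/mol: a move of 0.7 kcal/mol.

Among 189 counted pairs that 157 reactions of the class form, a single barrier moves by a median of 7.5 kcal/mol, the gap of a pair by a median of 0.4 kcal/mol, signs left aside; eight of ten gaps keep within 1.0 kcal/mol; 73 of the pairs have a gap that is called at B3LYP-D3(BJ)/def2-SVP: at ωB97M-V/def2-TZVP the order is kept in 71 of these, turned round in none and too close to call in 2; this pair is among those counted.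

With a further pair of the class in view, carry the gap over from B3LYP-D3(BJ)/def2-SVP to ωB97M-V/def2-TZVP unchanged and allow 1.0 kcal/mol, which covers eight cases of ten; a barrier by itself moves by 7.5 kcal/mol in the median, at least twice as far as a gap (0.4 kcal/mol); none of these numbers says how accurate either level is.

With 0.7 kcal/mol, the move of this pair's gap lies within the 1.0 kcal/mol that eight of ten keep; the order of the two is too close to call at B3LYP-D3(BJ)/def2-SVP and called at ωB97M-V/def2-TZVP, with the ethyl member the lower.

How often such an estimate holds was counted on some computed cases of the class; for further cases it may hold less often.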